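`C[C:4](=[CH2:7])/[CH:8]=[CH:3]/Cl.O=C[CH:5]=[CH2:9]`

Let us draw the ring in which the bonds change: C7, C4, C8, C3, C9 and C5, six reacting atoms at the saddle point, arranged endo, with the diene s-cis. The diene is `C[C:4](=[CH2:7])/[CH:8]=[CH:3]/Cl`, the partner is `O=C[CH:5]=[CH2:9]`, and what comes out is `C[C:4]1=[CH:8][C@@H:3](Cl)[CH2:9][C@@H:5](C=O)[CH2:7]1`.

We read the changes off the drawings. C7-C5 forms. C3-C9 forms. Within the diene, C7-C4 drops to a single bond and C8-C3 drops to a single bond, while C4-C8 rises to a double bond. In the partner, C5-C9 drops to a single bond. C3 carries the chlorine, C4 the methyl group, and C5 the aldehyde group.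

Now we need energies, and a convention for them: what follows is electronic energy at B3LYP-D3(BJ)/def2-SVP in the gas phase wherever nothing else is named, with each barrier counted from the separated molecules. The saddle point and the minima on both sides were optimised there, and each of the other levels is a single point on those geometries.

How high is the climb at the geometry's own level? For this saddle point we get a barrier in electronic energy above the separated molecules at B3LYP-D3(BJ)/def2-SVP in the gas phase that comes to 9.7 kcal/mol. Across the whole step the calculation finds a reaction energy in electronic energy between the separate, relaxed molecules of the two sides at B3LYP-D3(BJ)/def2-SVP in the gas phase that comes to -45.7 kcal/mol.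

What does a barrier quoted for this step look like at the other levels? We take them one after another. Next on the board is a barrier in electronic energy above the separated molecules at M06-2X/def2-TZVP//B3LYP-D3(BJ)/def2-SVP in the gas phase that comes to 16.7 kcal/mol. As for the shift, in electronic energy in the gas phase, the change from B3LYP-D3(BJ)/def2-SVP to M06-2X/def2-TZVP//B3LYP-D3(BJ)/def2-SVP raises the barrier, counted from the separated molecules, by 6.9 kcal/mol. For the two sides of the step we write a reaction energy in electronic energy between the separate, relaxed molecules of the two sides at M06-2X/def2-TZVP//B3LYP-D3(BJ)/def2-SVP in the gas phase that comes to -44.6 kcal/mol.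

One level remains. Here the step has a barrier in electronic energy above the separated molecules at ωB97X-D/def2-TZVP//B3LYP-D3(BJ)/def2-SVP in the gas phase that comes to 18.9 kcal/mol. Beside it stands a reaction energy in electronic energy between the separate, relaxed molecules of the two sides at ωB97X-D/def2-TZVP//B3LYP-D3(BJ)/def2-SVP in the gas phase that comes to -46.0 kcal/mol. And against the geometry's own level, in electronic energy in the gas phase, the change from B3LYP-D3(BJ)/def2-SVP to ωB97X-D/def2-TZVP//B3LYP-D3(BJ)/def2-SVP raises the barrier, counted from the separated molecules, by 9.1 kcal/mol.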